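What sits on and next to the reacting atoms can be read from the drawing of the step: `[CH:9]#[N+:7][S-:6].CO[C:1]1=[CH:3]CCCC1=O>>CO[C@:1]12C(=O)CCC[C@H:3]1[S:6][N:7]=[CH:9]2`.

The step drawn here, read from left to right, is a 1,3-dipolar cycloaddition of a nitrile sulfide to an alkene.

What flanks the reacting atoms of the alkene? C1 bears the methoxy group and stands next to the carbonyl carbon of the ring ketone. C3 bears a hydrogen and stands next to a ring methylene. The alkene lies inside a six-membered ring.

What does the other molecule bring? It is a chain of three heavy atoms. C9 bears a hydrogen and is triply bonded to N7, which carries a formal positive charge. S6, at the other end of the chain, carries a formal negative charge.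

Which bonds are new on the product side? C9-C1 forms, joining the carbon end of the chain to the methoxy-bearing carbon. S6-C3 forms, joining the sulfur end to the other alkene carbon. Two bonds form, and none breaks.

Which drawn bonds lose order? C1-C3 drops to a single bond. C9-N7, triple in the reactant, is drawn double in the product.

What stands on the product side? One neutral molecule with two fused rings, one of five atoms and one of six. The new ring holds three carbons, the nitrogen and the sulfur. C1 and C3 are the fusion atoms, and each is a stereocentre as drawn.

The two reaction energies told here are taken between the separate, relaxed molecules of the two sides, as the product side's energy less the reactant side's; throughout this class two molecules become one; geometries, harmonic frequencies and energies are all computed at B3LYP-D3(BJ)/def2-SVP in the gas phase; each species counts as an ideal gas at 1 atm, 298.15 K.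

In electronic energy the reaction energy is -36.5 kcal/mol, in free energy -20.7 kcal/mol: this step's correction comes to +15.8 kcal/mol.

Two molecules end as one, so free motion has turned into vibration: the entropy term alone comes to +13.1 kcal/mol; zero-point energy and thermal enthalpy make up the other +2.7 kcal/mol of the correction.

For the 22,021 computed steps of whatever class in which two molecules become one, the largest with 28 non-hydrogen atoms, the correction has a median of +18.1 kcal/mol, and four in five lie between +16.1 kcal/mol and +19.7 kcal/mol; without a class to go by, the estimate is the electronic reaction energy plus 18.1 kcal/mol, give or take 2.0 kcal/mol. The margin is too narrow for some kinds of joining, though, whose correction is only about 15 kcal/mol.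

In this one class 792 steps are counted: median correction +17.5 kcal/mol, four fifths of them between +16.2 kcal/mol and +18.8 kcal/mol; this step lies under that range.

The class's rule gives a further step's reaction energy in free energy as its electronic reaction energy plus 17.5 kcal/mol, give or take 1.3 kcal/mol, as far as that range reaches from the median; such a margin covers the correction alone and says nothing of how accurate either reaction energy is.

On this step, by the count of molecules alone, -36.5 kcal/mol plus 18.1 kcal/mol gives -18.4 kcal/mol, 2.3 kcal/mol from the computed -20.7 kcal/mol: outside the count's margin of 2.0 kcal/mol.

The class's rule on this step: -36.5 kcal/mol plus 17.5 kcal/mol gives -19.0 kcal/mol, 1.7 kcal/mol from the computed -20.7 kcal/mol, outside the class's margin of 1.3 kcal/mol; of the two the class's rule lands nearer. On the same geometries the more reliable ωB97M-V/def2-TZVP gives this step an electronic reaction energy of -44.3 kcal/mol.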